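`c1ccc(-[c:6]2[n:5][n:1][n:4](-c3ccncc3)[n:8]2)cc1`

Look first at what hangs on the ring: a phenyl group on C6 and a pyridyl ring on N4, with N8 between those two atoms and with N5 and N1 completing the ring. As drawn, the reaction is `c1ccc(-[c:6]2[n:5][n:1][n:4](-c3ccncc3)[n:8]2)cc1>>c1ccc([C:6]#[N+:8][N-:4]c2ccncc2)cc1.[N:5]#[N:1]`. The ring of the reactant has five atoms, one carbon and four nitrogens.

Two bonds break, C6-N5 and N4-N1, and the pair N5 and N1 leaves as dinitrogen. In the other product C6-N8 is drawn as a triple bond, with a positive charge on N8 and a negative charge on N4. As drawn, from left to right, this step is a loss of dinitrogen from a 2,5-disubstituted tetrazole to a nitrile imine.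

The forecaster reasoned that the phenyl and pyridyl groups would both spread out the charge of the nitrile imine. It reasoned that the pyridyl ring should help at N4, where the product would carry its negative charge. It expected these groups to make the break-up less uphill and to bring the barrier down somewhat. The forecaster argued that the ring would lose its special stabilisation and that two bonds would have to stretch before the nitrogen-nitrogen triple bond was complete. It judged that these costs would stand against that help. The forecaster thought that dinitrogen would help the product side but that the nitrile imine would be a high-energy species, and it expected the step to stay uphill.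

A synthetic chemist wants one figure for a barrier, yet one saddle point can be quoted in several correct ways. For the figures that come next, the level is ωB97M-V/def2-TZVP//B3LYP-D3(BJ)/def2-SVP in the gas phase and the energies are given in electronic energy, unless something else is named; a barrier is counted from the reactant at its lowest located minimum. For this step the calculation finds a barrier of 45.2 kcal/mol in electronic energy above the reactant at its lowest located minimum at ωB97M-V/def2-TZVP//B3LYP-D3(BJ)/def2-SVP in the gas phase. Concerning that height, the blind forecast of 37.0 kcal/mol for the barrier in electronic energy above the reactant at its lowest located minimum at ωB97M-V/def2-TZVP//B3LYP-D3(BJ)/def2-SVP in the gas phase lies 8.2 kcal/mol under the calculated value.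

Where else can the count start? The path has its own starting minimum, and the calculation reports from it a barrier of 45.2 kcal/mol in electronic energy above the minimum at the reactant end of the path at ωB97M-V/def2-TZVP//B3LYP-D3(BJ)/def2-SVP in the gas phase.

The next question is what the choice of method does to the figure. Turning to the levels side by side, keeping the structures of the saddle point and of the minima on both sides as B3LYP-D3(BJ)/def2-SVP gave them, the barrier in electronic energy above the reactant at its lowest located minimum in the gas phase is 36.9 kcal/mol at B3LYP-D3(BJ)/def2-SVP, 43.0 kcal/mol at PBE0-D3(BJ)/def2-TZVP, 48.1 kcal/mol at ωB97X-D/def2-SVP, 44.8 kcal/mol at ωB97X-D/def2-TZVP and 45.2 kcal/mol at ωB97M-V/def2-TZVP. The shifts can then be taken one at a time. Set against B3LYP-D3(BJ)/def2-SVP, PBE0-D3(BJ)/def2-TZVP//B3LYP-D3(BJ)/def2-SVP raises the barrier, counted from the reactant at its lowest located minimum, by 6.1 kcal/mol, both in electronic energy in the gas phase. On the same footing, set against B3LYP-D3(BJ)/def2-SVP, ωB97X-D/def2-SVP//B3LYP-D3(BJ)/def2-SVP raises the barrier, counted from the reactant at its lowest located minimum, by 11.3 kcal/mol, both in electronic energy in the gas phase. Likewise, set against B3LYP-D3(BJ)/def2-SVP, ωB97X-D/def2-TZVP//B3LYP-D3(BJ)/def2-SVP raises the barrier, counted from the reactant at its lowest located minimum, by 8.0 kcal/mol, both in electronic energy in the gas phase.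

That leaves the place where the step leads. The path ends with a reaction energy of 17.9 kcal/mol in electronic energy between the minima at the two ends of the path at ωB97M-V/def2-TZVP//B3LYP-D3(BJ)/def2-SVP in the gas phase. The calculation also has a reaction energy of 15.7 kcal/mol in electronic energy between the minima at the two ends of the path at B3LYP-D3(BJ)/def2-SVP in the gas phase. The two sides show a reaction energy of 19.8 kcal/mol in electronic energy between the separate, relaxed molecules of the two sides at ωB97M-V/def2-TZVP//B3LYP-D3(BJ)/def2-SVP in the gas phase. The blind forecast of 12.0 kcal/mol for the reaction energy in electronic energy between the separate, relaxed molecules of the two sides at ωB97M-V/def2-TZVP//B3LYP-D3(BJ)/def2-SVP in the gas phase lies 7.8 kcal/mol under the calculated value.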